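`[Rh+2:2]<-1<-2<-3<-4([O:3]C(=[O:1])C)(<-[c]5(C)[c]4(C)[c]3([c-]1(C)[c]52C)C)<-[n:5]1c(n(Cc2ccccc2)c(=O)c(C)c1O)-c1cccc[cH:6]1>>[Rh+2:2]<-1<-2<-3<-45(<-[n:5]6c(c(c(=O)n(Cc7ccccc7)c6-c6[c:6]5cccc6)C)O)(<-[c]5(C)[c-]1(C)[c]4(C)[c]2([c]53C)C)<-[O:3]=C(C)[OH:1]`

We start at the far end, at the benzyl group, and step onto the ring nitrogen that carries it. That ring also holds a carbonyl, a methyl and a hydroxyl, and its carbon between the two nitrogens carries a phenyl ring. N5, the other ring nitrogen, lends its electrons to Rh2, and C6, on the phenyl ring beside the junction, still holds H6. The ligands of Rh2 at the start include pentamethylcyclopentadienyl and acetate. The acetate reaches the metal through O3, and O1 stays off it. The step is a carbon-hydrogen cleavage at rhodium in which a bound carboxylate takes the hydrogen. By the drawing, Rh2-C6 and H6-O1 form, and C6-H6 breaks. On the far side of the step, Rh2, N5, the ring carbon, the phenyl junction carbon and C6 close a new ring, and O3 stays on the metal as the carbonyl oxygen of acetic acid. Both geometries and energies were computed with the neural network potential OrbMol v2.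

The drawing leaves three things open. How far has H6 travelled at the transition state, and along what line? Does the acetate loosen its hold on Rh2 along the way? What does the step cost, and where does it end?

We take the metal and carbon first. Rh2-C6 stands at 2.27 Å in the transition state, against 2.74 Å in the reactant form and 2.06 Å in the product form. Now we follow the hydrogen. C6-H6 is 1.08 Å in the reactant form and 1.35 Å in the transition state. H6-O1 is 1.30 Å at the transition state and 0.98 Å in the product form. At the saddle point the angle C6-H6-O1 comes to 165°. Then we turn to the acetate. In the reactant form Rh2-O3 is 2.05 Å, at the saddle point 2.11 Å, in the product form 2.18 Å. At the transition state the angle O3-Rh2-C6 comes to 99°. The angle N5-Rh2-C6 runs from 78° in the transition state to 78° in the product form.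

Now we turn to the energies. OrbMol v2 imitates ωB97M-V/def2-TZVPD, and a small network taught at that level on similar steps corrected the electronic energies. The whole is a singly charged cation, treated without a counterion. The zero is the starting minimum, with gas-phase electronic energy. The step carries a 13.7 kcal/mol barrier. The barrier rests on a single initial conformer. The barrier is counted from the form with a free carboxylate arm, not from the chelate. Counted from the start, the final form is 1.6 kcal/mol higher. Zero-point energy is not part of the electronic energies, while a hydrogen moves in this step.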